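The cyclopropyl member is `C[c:3]1[n:1][n:7][cH:10][n:5][n:4]1.C1CC1[CH:8]=[CH2:6]>>C[C@@:3]12[N:1]=[N:7][C@@H:10]([N:5]=[N:4]1)[CH2:6][C@H:8]2C1CC1`, and the methylcarbamoyl member is `C[c:3]1[n:1][n:7][cH:10][n:5][n:4]1.CNC(=O)[CH:8]=[CH2:6]>>CNC(=O)[C@@H:8]1[C@@:3]2(C)[N:1]=[N:7][C@H:10]([N:5]=[N:4]2)[CH2:6]1`. One class holds both reactions shown: taken from left to right as drawn, either one is a Diels-Alder reaction of an azine with an alkene or allene.

Both members start from the same azine, a six-membered ring of four nitrogens and two carbons. A methyl group sits on C3 and a hydrogen on C10. The partner on each left-hand side is an alkene, with C6 as its methylene end and C8 as its substituted end. Each right-hand side is one molecule, a bicycle: C3 and C10 are the bridgeheads, linked by three bridges of two atoms each, N1-N7, N4-N5 and C8-C6. The new bonds are C3-C8 and C10-C6. C8-C6 drops to a single bond. N1-N7 and N4-N5 rise to double bonds. C3-N1, C3-N4, N5-C10 and N7-C10 drop to single bonds. The one group changed is the one on C8: a cyclopropyl group in the cyclopropyl member, a methylcarbamoyl group, attached through its carbonyl carbon, in the methylcarbamoyl member. On the left-hand side this group sits directly on C8, an alkene carbon. On the right-hand side it sits on the same atom, now a ring carbon bonded to C3, and so directly on an atom whose bonds change.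

Neither the level nor the medium changes: each number is a reaction energy at B3LYP-D3(BJ)/def2-SVP in the gas phase; a difference of 1.0 kcal/mol or less is too close to call; above that, the lower reaction energy is the more negative or less positive one; right-hand side less left-hand side, taken between the separate, relaxed molecules of the two sides: that is either member's reaction energy; the same structures, optimised at B3LYP-D3(BJ)/def2-SVP, are used for both kinds of energy, and the harmonic frequencies come from that level; free energy is meant at 298.15 K, with each molecule as an ideal gas at 1 atm; where two molecules become one, the free motion of two is traded for vibration in one, and the entropy so lost puts the reaction energy in free energy above the electronic one. The reaction energies in electronic energy are -22.2 kcal/mol (the cyclopropyl member) and -22.9 kcal/mol (the methylcarbamoyl member); the two differ by 0.7 kcal/mol: too close to call. In free energy the cyclopropyl member shows a reaction energy of -2.4 kcal/mol, the methylcarbamoyl member one of -3.5 kcal/mol; the difference comes to 1.1 kcal/mol, and the lower value belongs to the methylcarbamoyl member. The methylcarbamoyl member's reaction energy less the cyclopropyl member's equals the energy of an exchange on paper, in which the methylcarbamoyl member's reaction runs forwards and the cyclopropyl member's backwards. The shifts from electronic energy to free energy are +19.8 kcal/mol (the cyclopropyl member) and +19.4 kcal/mol (the methylcarbamoyl member): the difference goes from -0.7 kcal/mol to -1.1 kcal/mol, a change of 0.4 kcal/mol. In this class, where 319 pairs of 277 reactions are counted, signs aside, the median is 18.9 kcal/mol for a reaction energy's shift and 0.6 kcal/mol for a difference's change, and 1.1 kcal/mol bounds the change in eight pairs out of ten; ranking is possible in electronic energy for 233 pairs: in free energy the ranking comes out the same in 213, opposite in none, too close to call in 20; the pairs counted for the class include this pair. In the case of one more pair from this class, the difference in electronic energy serves as the estimate in free energy, to within 1.1 kcal/mol eight times out of ten; in 213 of the 233 ranked pairs the lower member stays the same; single reaction energies are shifted at least twice as much, 18.9 kcal/mol against 0.6 kcal/mol in the median; the 1.1 kcal/mol reflects how the differences scatter, not how accurate the harmonic treatment is. Held against that rule, this pair's difference changes by 0.4 kcal/mol, within the rule's 1.1 kcal/mol; in electronic energy no lower member can be named, while in free energy the methylcarbamoyl member lies lower.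

How often such an estimate holds was counted on some computed cases of the class; for further cases it may hold less often.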